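`COc1ccc([C:7]2=[CH:2][S:5][C@@H:4]2C)cc1>>COc1ccc(/[C:7]([CH:2]=[S:5])=[CH:4]\C)cc1`

`CCC(=O)[C:7]1=[CH:2][S:5][C@H:4]1C>>CCC(=O)/[C:7]([CH:2]=[S:5])=[CH:4]\C`

Read from left to right, both reactions drawn here are of one class: each is a four-electron ring opening of a 2H-thiete.

The 4-methoxyphenyl member and the propanoyl member share one core: each reactant is a four-membered ring of three carbons and one sulfur, with one carbon-carbon double bond. Around the ring the atoms run C7, C2, S5, C4, with C7 double-bonded to C2 and C4 bonded back to C7. C2 carries one hydrogen, and C4 carries one hydrogen and a methyl group. In both reactions S5-C4 breaks, and no bond forms between atoms that were unbonded in the reactant. In the same step S5-C2 rises to a double bond, C7-C4 rises to a double bond, and C2-C7 drops to a single bond. The one group that differs stands on C7. In the 4-methoxyphenyl member it is a benzene ring attached through a ring carbon, with a methoxy group at the opposite ring position; in the propanoyl member it is a carbonyl carbon bearing an ethyl chain. C7 neither gains nor loses a neighbouring atom, and it stands next to C4, the carbon that loses its bond to S5. Each product is an open chain: a thioaldehyde at C2, attached to C7, with the methyl group on C4.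

Gaps of 1.0 kcal/mol or less are left uncalled; the geometries come from the gas phase for both media; for either member a barrier is the height above the reactant at its lowest located minimum; every barrier below is an electronic energy at B3LYP-D3(BJ)/def2-SVP.

In the gas phase the calculation gives 22.3 kcal/mol for the 4-methoxyphenyl member and 20.3 kcal/mol for the propanoyl member: the two lie 2.0 kcal/mol apart, and the propanoyl member has the lower barrier.

For the 4-methoxyphenyl member the barrier in a conductor-like polarizable continuum model of toluene is 21.8 kcal/mol, for the propanoyl member it is 20.0 kcal/mol; between the two lies a gap of 1.8 kcal/mol, the propanoyl member being the lower.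

Between the gas phase and the conductor-like model of toluene the two barriers move by -0.5 kcal/mol (the 4-methoxyphenyl member) and -0.3 kcal/mol (the propanoyl member); with its sign, as the propanoyl member's barrier less the 4-methoxyphenyl member's, the gap reads -2.0 kcal/mol and then -1.8 kcal/mol: a move of 0.2 kcal/mol.

Among 114 counted pairs that 91 reactions of the class form, the sizes of the moves have these medians: 0.6 kcal/mol for a barrier, 0.2 kcal/mol for a gap; for eight of ten gaps the move is 0.5 kcal/mol or less; where the gap is called in the gas phase, in 72 pairs, the order holds in the conductor-like model of toluene in 69, turns in none and is too close to call in 3; this pair is one of those counted.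

Should a further pair of this class come up, the estimate of the gap in the conductor-like model of toluene is the gap in the gas phase, to within 0.5 kcal/mol in eight cases of ten; against a gap's 0.2 kcal/mol, a barrier's own median move is 0.6 kcal/mol: twice as much or more; these numbers are on the change of medium alone, not on how true the continuum model is.

Here the gap moves by 0.2 kcal/mol, which is within the allowance of 0.5 kcal/mol; the pair's order holds: the propanoyl member has the lower barrier in the gas phase and in the conductor-like model of toluene.

How often such an estimate holds was counted on some computed cases of the class; for further cases it may hold less often.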